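`C[C:2]1=[CH:3][CH:8]=[CH:7]C1.O=C[C:6](Br)=[CH2:4]`

At the saddle point the reacting atoms C2, C3, C8, C7, C6 and C4 form a ring of six atoms, and every bond that changes lies in it. The diene `C[C:2]1=[CH:3][CH:8]=[CH:7]C1` is a five-membered carbocycle that bears a methyl group on C2. Its partner `O=C[C:6](Br)=[CH2:4]` carries a bromine atom and a formyl group on C6 and ends in the methylene carbon C4. Two bonds form: C2-C4 is a new bond at the methyl-bearing carbon, and C7-C6 is a new bond at the bromine-bearing carbon. Within the diene, C2-C3 drops to a single bond, C8-C7 drops to a single bond, and C3-C8 rises to a double bond. In the other partner, C4-C6 drops to a single bond. The result is the bicyclic aldehyde `C[C@@]12C=C[C@@H](C1)[C@@](Br)(C=O)C2`, reached here by the exo approach with the diene s-cis. The saddle point and the minima on both sides were optimised at B3LYP-D3(BJ)/def2-SVP in the gas phase, and the other levels discussed are single points on those structures.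

Two questions are open for this case. How high is the barrier at the geometry's own level? What does each of the other levels give for the same step, and by how much does each differ from the first?

On conventions, barriers are counted from the separated molecules; unless something else is named they are given in electronic energy, in the gas phase, at B3LYP-D3(BJ)/def2-SVP. For the climb to the saddle point, the barrier in electronic energy above the separated molecules in the gas phase, always with the saddle point and the minima on both sides as optimised at B3LYP-D3(BJ)/def2-SVP, comes to 3.9 kcal/mol at B3LYP-D3(BJ)/def2-SVP, 15.0 kcal/mol at B3LYP/def2-SVP, 6.6 kcal/mol at M06-2X/6-31G(d), 1.3 kcal/mol at PBE0-D3(BJ)/def2-SVP, 7.9 kcal/mol at ωB97X-D/def2-SVP and 11.9 kcal/mol at ωB97X-D/def2-TZVP.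

The reaction energies form a separate matter. The geometry's own level yields a reaction energy of -28.8 kcal/mol in electronic energy between the separate, relaxed molecules of the two sides at B3LYP-D3(BJ)/def2-SVP in the gas phase. The single point with the triple-zeta basis set yields a reaction energy of -28.7 kcal/mol in electronic energy between the separate, relaxed molecules of the two sides at ωB97X-D/def2-TZVP//B3LYP-D3(BJ)/def2-SVP in the gas phase.

The part of the dispersion term can be stated on its own: at B3LYP-D3(BJ)/def2-SVP, in electronic energy, the D3(BJ) dispersion term lowers the barrier, counted from the separated molecules, by 11.1 kcal/mol. The remaining differences are taken level by level in the order used above. Set against B3LYP-D3(BJ)/def2-SVP, M06-2X/6-31G(d)//B3LYP-D3(BJ)/def2-SVP raises the barrier, counted from the separated molecules, by 2.7 kcal/mol, both in electronic energy in the gas phase. Set against B3LYP-D3(BJ)/def2-SVP, PBE0-D3(BJ)/def2-SVP//B3LYP-D3(BJ)/def2-SVP lowers the barrier, counted from the separated molecules, by 2.6 kcal/mol, both in electronic energy in the gas phase. Set against B3LYP-D3(BJ)/def2-SVP, ωB97X-D/def2-SVP//B3LYP-D3(BJ)/def2-SVP raises the barrier, counted from the separated molecules, by 4.0 kcal/mol, both in electronic energy in the gas phase. Set against B3LYP-D3(BJ)/def2-SVP, ωB97X-D/def2-TZVP//B3LYP-D3(BJ)/def2-SVP raises the barrier, counted from the separated molecules, by 8.0 kcal/mol, both in electronic energy in the gas phase.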